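`CN(C)C(=O)[C:8](=[CH2:7])[CH2:2][O:6][S@@:5](C)=O`

Study notes, reading the drawing: a dimethylamide group sits on C8, and a methyl group and an oxo oxygen sit on S5, in `CN(C)C(=O)[C:8](=[CH2:7])[CH2:2][O:6][S@@:5](C)=O>>CN(C)C(=O)[C:8]([CH2:7][S@:5](C)(=O)=[O:6])=[CH2:2]`. As drawn, from left to right, this step is a [2,3] rearrangement of an allyl sulfinate to an allyl sulfone.

The left side is one molecule, the allyl sulfinate `[CH2:7]=[C:8]([CH2:2][O:6][S@@:5](C)=O)C(=O)N(C)C`. Its C7 is a terminal methylene carbon, doubly bonded to C8, and its C2 is a methylene carbon singly bonded to C8 and carrying O6. The allyl chain reaches S5 through O6. The right side is also one molecule, the allyl sulfone `[CH2:2]=[C:8]([CH2:7][S:5](C)(=O)=[O:6])C(=O)N(C)C`, an isomer of the left side. There the chain is joined to S5 directly, through C7, and C2 is the terminal methylene carbon.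

C7-S5 is the new bond, between a methylene carbon and sulfur. C2-O6 breaks, which takes the allyl chain off that oxygen. C7-C8 drops to a single bond, and C8-C2 rises to a double bond, which places the alkene at the other methylene carbon. O6-S5 rises to a double bond, giving S5 a second oxo oxygen in addition to the one it had. Sulfur has three attached atoms in the sulfinate and four in the sulfone.

Everything here is at B3LYP-D3(BJ)/def2-SVP in the gas phase, the geometries and harmonic frequencies too; throughout this class one molecule becomes another; each reaction energy is the difference between the reactant and the product, each at its lowest located minimum: what the product side has, less what the reactant side has. The electronic reaction energy of this step, -0.5 kcal/mol, becomes 0.1 kcal/mol with zero-point energy: the correction amounts to +0.6 kcal/mol. Zero-point energy is what vibrations hold even at absolute zero; the number of molecules stays the same, so no free motion is traded for vibration: the correction comes from vibrations that have grown stiffer or softer. Over 14,077 computed steps of every class in which one molecule becomes another (up to 26 non-hydrogen atoms), the corrections centre on a median of 0.0 kcal/mol, with four in five between -0.9 kcal/mol and +1.8 kcal/mol; for any such step of a class not counted here the electronic reaction energy stands as the estimate; margin 1.8 kcal/mol. Counting this class alone, 97 steps give a median correction of +0.4 kcal/mol, four in five between +0.3 kcal/mol and +0.6 kcal/mol; this step lies at the upper end of that range. For a further step of the class: add 0.4 kcal/mol to its electronic reaction energy to obtain the one with zero-point energy; margin 0.2 kcal/mol, that range's farthest reach from its median; the margins told here describe the correction's spread, not the reaction energy's accuracy. On this step the coarser rule adds nothing: -0.5 kcal/mol against 0.1 kcal/mol computed, 0.6 kcal/mol apart, inside the coarser rule's margin of 1.8 kcal/mol. By the class's median, -0.5 kcal/mol plus 0.4 kcal/mol, the estimate for this step is -0.1 kcal/mol: a gap of 0.2 kcal/mol to the computed 0.1 kcal/mol, inside the class's margin of 0.2 kcal/mol; on this step the class's rule is the closer of the two. Oxidised sulfur needs a larger basis than def2-SVP. With the geometries unchanged, a better level, ωB97M-V/def2-TZVP, gives this step an electronic reaction energy of -15.2 kcal/mol. With zero-point energy that makes -14.6 kcal/mol, which is downhill, not uphill.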